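How high is the barrier for this step at rhodium? The drawing gives it on a rhodium half-sandwich complex: `[Rh+2:6]<-1<-2<-3<-4([O:1]C(C(C)(C)C)=[O:5])(<-[n:3]5c(-c6[cH:4]cc(o6)C)cc(cc5-c5ccc(s5)Cl)-c5ccoc5)<-[c]5([c]1(C)[c]4([c]2(C)[c-]53C)C)C>>[Rh+2:6]1<-2<-3<-4<-5(<-[n:3]6c(cc(-c7ccoc7)cc6-c6[c:4]1cc(C)o6)-c1ccc(Cl)s1)(<-[O:1]=C([OH:5])C(C)(C)C)<-[c]1(C)[c]2(C)[c-]5([c]4([c]13C)C)C`. What happens here is a carbon-hydrogen cleavage at rhodium in which a bound carboxylate takes the hydrogen. By the drawing, Rh6-C4 and H4-O5 form, and C4-H4 breaks. The origin of the energies and coordinates is OrbMol v2 (a neural network potential). In the starting complex Rh6 carries pentamethylcyclopentadienyl and pivalate. N3 of the pyridine ring sits on Rh6 as well, and the methylfuran on one flank of that ring carries C4 and H4. The other flank carries a chlorothiophene, and a plain furan stands opposite N3. At the start C4 touches Rh6, though no bond is drawn. The start is the form with one arm of the carboxylate free, and the cost of reaching it from the chelate is not counted. The complex is a cation with one charge, treated without a counterion.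

Given the kind of step, the drawing and a short note on the start, and no number, the forecaster read the metal as a cationic, electron-poor centre held by N3 and by pivalate through O1 alone, with the free oxygen O5 sitting near H4. It reasoned that the contact between C4 and Rh6 meant the costly steps were already paid, the carboxylate opened and the furan rotated into place, which left only the proton shift and a small barrier. It judged that the electron-rich ring and the strongly basic pivalate both helped O5 take the proton, and that C4, though a less acidic beta carbon, was a good nucleophile toward rhodium, closing a five-membered ring without strain. It counted the chlorothienyl group as a little strain against the ring methyls and a push of the furan toward the metal, and it allowed that gas-phase stabilisation of the starting contact might add slightly to the barrier. It pictured a fairly synchronous saddle, with the metal-carbon bond forming early and the proton, though well stretched away from C4, still somewhat nearer carbon than O5.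

Now for the calculation, taking the forming metal-carbon bond first. Rh6-C4 is 2.56 Å at the start, 2.21 Å in the transition structure and 2.03 Å at the end. The guess for Rh6-C4 at the transition state, 2.19 Å, ended up 0.02 Å too short. Then the moving hydrogen. C4-H4 is 1.08 Å at the start and 1.34 Å at the saddle point. The guess for C4-H4 at the saddle point, 1.33 Å, proved 0.01 Å too short. At the saddle point H4-O5 is 1.29 Å, at the end 0.98 Å, and the angle C4-H4-O5 is 169° at the saddle point. The rest of the metal's surroundings follow. Rh6-O1 runs from 2.07 Å at the start to 2.12 Å at the saddle and to 2.18 Å at the end. Rh6-N3 measures 2.19 Å at the saddle, against 2.18 Å at the start and 2.22 Å at the end. The angle O1-Rh6-C4 measures 96° at the saddle point, and at the transition state the angle N3-Rh6-C4 is 80°, at the end 79°.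

The energies come last. OrbMol v2 was fitted to ωB97M-V/def2-TZVPD, and a small network trained at this level on like steps corrected its electronic energies. Electronic energies contain no zero-point energy, and a hydrogen moves in this step. Counting starts at the starting form, in gas-phase electronic energy. The path climbs to a saddle point 13.3 kcal/mol above the start. The path began from a single initial conformer. The end lies at -0.5 kcal/mol against the start, which counts as level. On the barrier the forecaster gave 8.0 kcal/mol, which is 5.3 kcal/mol too low.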